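Which bonds change between the labelled atoms in `CC/[C:5]([C:8](=[OH+])[CH:3]=[CH2:9])=[CH:4]\CC>>CC[C:5]1=[C:8](O)[CH+:3][CH2:9][C@@H:4]1CC`, and what is the barrier of this step?

As drawn, from left to right, this step is a Nazarov cyclisation.

The reactant `[CH2:9]=[CH:3][C:8](=[OH+])/[C:5](=[CH:4]/CC)CC` is a protonated ketone: C8 is the carbonyl carbon, and the oxygen double-bonded to it carries a proton and the formal positive charge. C8 has two unsaturated arms. On one side it is bonded to C3, which bears one hydrogen and is double-bonded to the terminal methylene carbon C9. On the other side it is bonded to C5, which bears an ethyl group and is double-bonded to C4. C4 bears one hydrogen and a second ethyl group. The five carbons C9, C3, C8, C5 and C4 make an open chain with C8 at its centre. C9 and C4 stand at its two ends, with three atoms between them. C9 has two hydrogens and no alkyl group, while C4 has one hydrogen and one ethyl group.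

C9-C4 forms, and this new bond closes a ring. C9-C3 drops to a single bond. C5-C4 drops to a single bond. No bond breaks as drawn.

The product `CC[C:5]1=[C:8](O)[CH+:3][CH2:9][C@@H:4]1CC` has a five-membered carbon ring with a double bond between C5 and C8. C8 now bears a hydroxyl group, and C5 bears its ethyl group. C3 is a ring CH with the formal positive charge, C9 is a ring methylene, and C4 is a stereocentre that bears a hydrogen and an ethyl group.

Electronic energies in the gas phase, barriers from the reactant at its lowest located minimum; both levels on geometries from B3LYP-D3(BJ)/def2-SVP.

From B3LYP-D3(BJ)/def2-SVP to ωB97M-V/def2-TZVP this step's barrier goes from 16.5 kcal/mol to 15.1 kcal/mol: by -1.4 kcal/mol.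

Its class, 130 steps computed alike, has a median of -1.2 kcal/mol for that change, with eight of ten from -3.5 kcal/mol to +0.6 kcal/mol: this step lies inside that span.

What to allow for on a next step of this class computed alike: 2.3 kcal/mol around the barrier at B3LYP-D3(BJ)/def2-SVP with the class's median added, as in eight of ten or more of these steps.

For this step too the sum came within the allowance: 15.3 kcal/mol, 0.2 kcal/mol from its barrier at ωB97M-V/def2-TZVP; with nothing added the two barriers lie 1.4 kcal/mol apart; this step is one of the 130 steps counted.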